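Let us start at the reactant end and simply draw what we have. One partner is `NO[C:1]([N:6]=[CH2:3])=[CH2:8]`, the other is ethene, written as `C=[CH2:4]` to mark the carbon bearing the hydrogen that matters. In the first molecule C1 carries three things: an oxygen that bears an amino group, the nitrogen N6, and the terminal methylene C8. N6 in turn is doubly bonded to the methylene C3. We therefore have a chain of four atoms, C3, N6, C1 and C8, with a double bond drawn at each end of it. The product is `C=[CH:4][CH2:3]/[N:6]=[C:1](/ON)[CH3:8]`.

We compare the two drawings bond by bond. C3-C4 forms, and this ties ethene to the methylene on nitrogen. C4-H4 breaks, and C8-H4 forms, which turns the methylene C8 into a methyl group. Within the chain, C3-N6 drops to a single bond, C1-N6 rises to a double bond, and C8-C1 drops to a single bond. The vinyl group of ethene is still there in the product, now attached at C4. Counting round, C3, N6, C1, C8, H4 and C4 make the ring of six reacting atoms at the transition state.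

Now the questions for the board. Where along the path does the transition state lie? How high is it? And does the carbon-carbon bond change along with the hydrogen transfer, or does one come before the other?

Two conventions are needed as we walk along. For energies, unless something else is named, an energy here is an electronic energy at B3LYP-D3(BJ)/def2-SVP in the gas phase, and a barrier is counted from the complex of the two partners. For the bonds, bond orders are Wiberg bond orders in the IAO basis and charges are IAO charges.

We look at the start of the stretch, and there we watch the two gaps that have to close and the bond to hydrogen that has to open: at 1% of the stretch of the path in which the bonds change the electronic energy at B3LYP-D3(BJ)/def2-SVP in the gas phase is 12.0 kcal/mol above the complex of the two partners, with C8-H4 at 2.11 Å (bond order 0.03), C3-C4 at 2.46 Å (0.08), C4-H4 at 1.09 Å (0.91).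

Next we move to the middle of the stretch and look at the same three contacts again, asking how the hydrogen stands between its two carbons: at 50% of that stretch the energy is 28.9 kcal/mol, with C8-H4 at 1.80 Å (bond order 0.16), C3-C4 at 1.96 Å (0.46), C4-H4 at 1.15 Å (0.75).

That brings us to the question of sequence. For the carbon-carbon bond and the old bond to hydrogen, the calculation finds that along the path C3-C4 changes before C4-H4. For the new bond to hydrogen, along the path C8-H4 lags behind C3-C4. The two bonds of H4 have their own relation: along the path C4-H4 and C8-H4 change together.

As for the location of the top, the transition state lies at 55% of the stretch of the path in which the bonds change.

What remains is its height. The path we walked has a 29.3 kcal/mol barrier in electronic energy above the complex of the two partners at B3LYP-D3(BJ)/def2-SVP in the gas phase. On the same geometries, the second level gives a 37.2 kcal/mol barrier in electronic energy above the complex of the two partners at ωB97M-V/def2-TZVP//B3LYP-D3(BJ)/def2-SVP in the gas phase.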